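Both reactions start from the same partner, `[BH3-][NH3+]`, which carries hydrogen on boron and on nitrogen. The first reaction, `[BH3-:2][NH3+:7].CC(C)(c1ccco1)[CH:1]=[O:3]>>[BH2:2][NH2:7].CC(C)(c1ccco1)[CH2:1][OH:3]`, brings it to an aldehyde whose carbonyl carbon C1 is bonded to a carbon bearing two methyl groups and a 2-furyl ring. The second, `[BH3-:2][NH3+:7].CC(C)(Br)[CH:1]=[O:3]>>[BH2:2][NH2:7].CC(C)(Br)[CH2:1][OH:3]`, brings it to an aldehyde whose corresponding carbon bears two methyl groups and a bromine atom. The 2-furyl group is a five-membered ring holding one oxygen atom; the bromo group is one atom. Either group stands on the carbon next to C1, and so on no atom that gains or loses a bond. As drawn, two bonds form and two break in the same step: H2 leaves B2 for C1, H7 leaves N7 for O3, and C1-O3 drops to a single bond.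

The open questions can be read off this drawing. What does exchanging the 2-furyl ring for bromine do to the barrier? How far has each of the four bonds come at the transition state of each member? What charge sits on the reacting atoms? And where does each step end?

The barrier comes first. Energies are given in electronic energy at ωB97M-V/def2-TZVP//B3LYP-D3(BJ)/def2-SVP in the gas phase, unless something else is named, and a barrier is counted from the separated molecules. In the calculation, going from the 2-furyl member to the bromo member lowers the barrier in electronic energy above the separated molecules at ωB97M-V/def2-TZVP//B3LYP-D3(BJ)/def2-SVP in the gas phase by 1.6 kcal/mol, from 3.9 kcal/mol to 2.3 kcal/mol.

Each member's transition state now comes into view, bond by bond. Charges are IAO charges and bond orders are Wiberg bond orders in the IAO basis, at B3LYP-D3(BJ)/def2-SVP. As for the place on the path, the transition state is early in both members.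

The varied group stands next to C1. The pair of bonds to ask about next is the one at H2: how far have B2-H2 and H2-C1 come? B2-H2 and H2-C1 are about equally far along at the transition state of the 2-furyl member, and B2-H2 and H2-C1 are about equally far along at the transition state of the bromo member.

O3, the other end of the carbonyl group, takes H7 from N7. What stage have H7-O3 and H7-N7 reached? At the transition state of the 2-furyl member, H7-O3 and H7-N7 are about equally far along, and H7-O3 and H7-N7 are about equally far along at the transition state of the bromo member.

In the bromo member the two transfers can also be set against each other: B2-H2 is further along than H7-O3 at the transition state of the bromo member, and at the transition state of the bromo member, B2-H2 is further along than H7-N7.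

Placing the two optimised structures side by side, bond by bond and atom by atom, gives one finding: the two members are about the same in the share of its change in bond order that H7-O3 has made, the share of its change in bond order that H2-C1 has made, the share of its change in bond order that H7-N7 has made, the share of its change in bond order that B2-H2 has made, the charge on H7, the charge on N7, the charge on B2, the charge on H2, the charge on C1 and the charge on O3, all at the transition state.

Where does each step end? In the calculation, the reaction energy in electronic energy between the separate, relaxed molecules of the two sides at ωB97M-V/def2-TZVP//B3LYP-D3(BJ)/def2-SVP in the gas phase for the 2-furyl member, -24.9 kcal/mol, is higher than that for the bromo member, -26.9 kcal/mol.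

A second pair of barriers closes the comparison: the barrier in electronic energy above the separated molecules at B3LYP-D3(BJ)/def2-SVP in the gas phase for the bromo member, -3.1 kcal/mol, is lower than that for the 2-furyl member, -1.7 kcal/mol.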